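What stands on each side of this step, and what happens to its atoms?

Start with the groups on the reacting atoms, in the step as drawn: `O=[C:6]=[C:3](F)F.COC(=O)[C:4]#[C:2]C(C)(C)C>>COC(=O)[C:4]1=[C:2](C(C)(C)C)[C:6](=O)[C:3]1(F)F`.

As drawn, from left to right, this step is a [2+2] cycloaddition of a ketene with an alkyne to a cyclobutenone.

The left side holds two molecules. One of them, `O=[C:6]=[C:3](F)F`, is the ketene: C6 is its carbonyl carbon, joined by a double bond to C3, and C3 carries two fluorine atoms. The other, `COC(=O)[C:4]#[C:2]C(C)(C)C`, is the alkyne, and a different group sits on each end of its triple bond. C4 bears a methyl ester group, attached through the ester's carbonyl carbon, and C2 bears a tert-butyl group. Neither alkyne carbon has a hydrogen on it.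

The right side holds one molecule, `COC(=O)[C:4]1=[C:2](C(C)(C)C)[C:6](=O)[C:3]1(F)F`, a four-membered ring with a ketone group as one of its ring members.

Now take the bonds one at a time, as the labels give them. Two bonds form. The new bond C3-C4 joins the fluorine-bearing carbon of the ketene to the ester-bearing carbon of the alkyne. The new bond C6-C2 joins the ketene's carbonyl carbon to the alkyne carbon with the tert-butyl group. C3-C6, double in the ketene, drops to a single bond. C2-C4, triple in the alkyne, is a double bond on the right side, and it is the ring's one carbon-carbon double bond. No pair of atoms bonded on the left side comes apart on the right.

Energies, geometries and harmonic frequencies alike come from B3LYP-D3(BJ)/def2-SVP, gas phase; the two reaction energies told here are taken between the separate, relaxed molecules of the two sides, as the product side's energy less the reactant side's; in this class two molecules become one.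

For this step the calculation gives a reaction energy of -75.9 kcal/mol in electronic energy and of -72.0 kcal/mol with zero-point energy: its correction is +3.9 kcal/mol.

Joining two molecules into one turns part of their free motion into vibrations; each vibration holds zero-point energy even at absolute zero, and the product side carries more of that energy: the surplus is the correction.

Whatever the class, over 30,156 computed steps in which two molecules become one, the largest with 28 non-hydrogen atoms, the corrections have their median at +4.5 kcal/mol; +3.4 kcal/mol to +5.6 kcal/mol holds four in five; where no class is known, the rule by the count of molecules serves: add 4.5 kcal/mol to the electronic reaction energy and keep a margin of 1.1 kcal/mol. That margin comes from the classes counted, most of them cycloadditions, and holds less often outside them.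

For the 108 steps counted in this class alone the correction has a median of +3.9 kcal/mol and spans +3.4 kcal/mol to +5.1 kcal/mol in four cases of five; the step told here stands inside that range.

On a further step of the class the estimate of the reaction energy with zero-point energy is its electronic reaction energy plus 3.9 kcal/mol, with a margin of 1.2 kcal/mol, that range's farthest reach from its median, which covers at least four in five of the counted steps; neither margin says how accurate a reaction energy is at this level: each measures the spread of the correction.

Here the rule by the count of molecules yields -71.4 kcal/mol and the calculation -72.0 kcal/mol: a gap of 0.6 kcal/mol, inside that rule's margin of 1.1 kcal/mol.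

With the class's median, -75.9 kcal/mol plus 3.9 kcal/mol, the estimate for this step, -72.0 kcal/mol, meets the computed value to the tenth; the nearer estimate is the class's.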